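What happens to the ring-opening step when the tert-butyl group of `CC(C)(C)c1ccc(-c2nsc(=O)o2)o1` is replaced by the 3,5-difluorophenyl group of `O=c1oc(-c2ccc(-c3cc(F)cc(F)c3)o2)ns1`?

Let us begin with the drawing of the tert-butyl member, `CC(C)(C)c1ccc(-[c:2]2[n:1][s:9][c:5](=O)[o:7]2)o1>>CC(C)(C)c1ccc([C:2]#[N+:1][S-:9])o1.O=[C:5]=[O:7]`. The ring runs from C2 to N1, S9, C5 and O7 and back to C2, with a carbonyl oxygen on C5. C2 carries a furan. The varied group stands on the furan carbon at the other side of the furan oxygen. It sits on no atom that gains or loses a bond, and on no neighbour of such an atom: it is further off.

Now the same drawing for the other member: `O=[c:5]1[o:7][c:2](-c2ccc(-c3cc(F)cc(F)c3)o2)[n:1][s:9]1>>O=[C:5]=[O:7].Fc1cc(F)cc(-c2ccc([C:2]#[N+:1][S-:9])o2)c1`. In both members C2-O7 and S9-C5 break. C5 and O7 leave with the carbonyl oxygen as carbon dioxide, and C2, N1 and S9 stay behind as a chain on the furan.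

Two questions are open. Does a group at that distance reach the barrier at all? And does it reach either breaking bond at the transition state?

Before any energy comes a word on the terms: the level is ωB97M-V/def2-TZVP//B3LYP-D3(BJ)/def2-SVP in the gas phase and the energies are given in electronic energy, unless something else is named; a barrier is counted from the reactant at its lowest located minimum. In the calculation, going from the 3,5-difluorophenyl member to the tert-butyl member lowers the barrier in electronic energy above the reactant at its lowest located minimum at ωB97M-V/def2-TZVP//B3LYP-D3(BJ)/def2-SVP in the gas phase by 1.8 kcal/mol, from 43.9 kcal/mol to 42.1 kcal/mol.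

Now the transition states, and with them a convention: bond orders are Wiberg bond orders in the IAO basis and charges are IAO charges, at B3LYP-D3(BJ)/def2-SVP. Start at C2, the atom that carries the furan, and ask about C2-O7. The optimised structures show 2.04 Å for C2-O7 and 2.16 Å for S9-C5 at the transition state of the tert-butyl member, and 2.02 Å for C2-O7 and 2.23 Å for S9-C5 at the transition state of the 3,5-difluorophenyl member. Looking at C2 and the atoms around it, the two members are about the same in the C2-O7 distance, the charge on C2, the charge on S9, the charge on C5 and the charge on O7, all at the transition state.

The other breaking bond is S9-C5, and here S9-C5 at the transition state of the 3,5-difluorophenyl member, 2.23 Å, is longer than that bond at the transition state of the tert-butyl member, 2.16 Å.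

How do the two breaking bonds stand against each other inside each member? The computed answer is that at the transition state of the tert-butyl member, C2-O7 is further along than S9-C5, and at the transition state of the 3,5-difluorophenyl member, C2-O7 is further along than S9-C5. And where on the path does this point lie? Here the transition state is late in both members.

Where does the step end? Across the two sides of the reaction, the reaction energy in electronic energy between the separate, relaxed molecules of the two sides at ωB97M-V/def2-TZVP//B3LYP-D3(BJ)/def2-SVP in the gas phase for the 3,5-difluorophenyl member, 22.2 kcal/mol, and that for the tert-butyl member, 21.7 kcal/mol, are about the same.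

There is also a second pair of barriers: the barrier in electronic energy above the reactant at its lowest located minimum at B3LYP-D3(BJ)/def2-SVP in the gas phase for the 3,5-difluorophenyl member, 35.4 kcal/mol, and that for the tert-butyl member, 34.7 kcal/mol, are about the same.

Does the S9-C5 distance at the transition state go along with the barrier in this pair?

In this pair the lower barrier in electronic energy above the reactant at its lowest located minimum at ωB97M-V/def2-TZVP//B3LYP-D3(BJ)/def2-SVP in the gas phase goes with the shorter S9-C5 distance at the transition state.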